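Question: how high is the barrier of the step `C1COCCC1CNc1cccc2cc(S(=O)(c3ccc(Cl)cc3)=O)c[n:8]c21.C[CH2:2][Br:6]>>c1c(ccc(S(=O)(=O)c2c[n+:8](c3c(NCC4CCOCC4)cccc3c2)[CH2:2]C)c1)Cl.[Br-:6]`, and what does that number stand for?

In the bromoethane, C2 bears a methyl group, two hydrogens and Br6. In the substrate, N8 is a ring atom with two ring neighbours: a carbon bearing hydrogen and a fusion carbon. The carbon beyond that hydrogen-bearing neighbour carries the sulfonyl group with its chlorophenyl ring. The other neighbour of the fusion carbon, on the far side from the shared ring bond, carries the secondary amine, whose methylene links it to a tetrahydropyran ring. N8-C2 forms and C2-Br6 breaks; the product has an ethyl group on a positively charged N8, beside bromide. As drawn, the step is a halide displacement at carbon by a pyridine-type nitrogen.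

How high does the saddle point stand? Does that height stay one number when the kind of energy changes, or the zero of the count?

For the height of the saddle point, numbers mean gas-phase electronic energy, measured from the isolated molecules, unless said otherwise. The energies and structures were obtained with OrbMol v2 (a neural network potential). This step has a 34.3 kcal/mol barrier in electronic energy above the isolated molecules. One initial conformer underlies the barrier.

Next comes the kind of energy. The treatment of low modes after Grimme gives each vibration an entropy between that of a harmonic oscillator and that of a free rotor, closer to the rotor the softer the vibration, while zero-point energy and enthalpy stay harmonic. With that treatment this step has a 49.0 kcal/mol barrier in free energy (1 atm, 298 K, Grimme's treatment of low modes) above the separate molecules. The barrier from the separate molecules climbs by 14.7 kcal/mol once free energy is used instead of electronic energy.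

Two partners also offer a second zero of the count, the minimum in which they lie together. The step then has a 40.1 kcal/mol barrier in electronic energy above the complex of both partners. Counting from the partners' complex instead of the isolated molecules puts 5.8 kcal/mol on the electronic barrier. The free energy on this same zero comes out as a 41.5 kcal/mol barrier in free energy above the complex of the two partners. The potential approximates ωB97M-V with def2-TZVPD.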